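Look at `O=[C:3]1[C@@H]([CH3:6])C[O:2]1>>O=[C:3]1[C@H](C[OH:2])[CH2:6]1`: C6-C3 and O2-H6 have to be made, C6-H6 and O2-C3 have to be broken. The bonds that change in this step: a carbon-carbon bond forms, a hydrogen-oxygen bond forms, a carbon-hydrogen bond breaks and a carbon-oxygen bond breaks; the members of its class, steps that start from one molecule, drawn from two public data sets and recomputed here, share this pattern. In the steps of one class the same bonds change and the same ones share an atom; the members have at most 10 non-hydrogen atoms.

What is the reactant? It is a lactone with a ring of four atoms: the carbonyl carbon C3, a methine carbon, a methylene carbon and the ring oxygen O2. Where do the reacting atoms sit? C3 bears the carbonyl oxygen and is joined to O2 on one side and to the methine carbon on the other. That methine carbon bears a methyl group, whose carbon is C6, and H6 is one of the three hydrogens on C6. C6 and C3 share the methine carbon as a neighbour. O2 has two neighbours in the reactant, C3 and the ring methylene carbon. What do the four reacting atoms do at the saddle point? There C3, O2, H6 and C6 form a ring of four atoms. And what is new in the product? It is a cyclopropanone: C6-C3 forms and closes a ring of three carbons, made up of C3, C6 and the methine carbon. C6 now bears two hydrogens, and O2 now bears the former H6, as the hydroxyl end of a hydroxymethyl group on the methine carbon.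

B3LYP-D3(BJ)/def2-SVP for energies, geometries and harmonic frequencies alike, an ideal gas at 298.15 K and 1 atm; in this class one molecule passes through the saddle point, and barriers count from the minimum at the reactant end of the path. Three terms lead from the electronic barrier to the free energy of activation: zero-point energy, thermal enthalpy, and minus the temperature times the entropy, each as a change. For this step the calculation gives 93.7 kcal/mol in electronic energy and 88.9 kcal/mol in free energy: its correction is -4.8 kcal/mol. 34 steps of the class are counted: their median correction is -4.8 kcal/mol, and four of five run from -6.7 kcal/mol to -3.3 kcal/mol; this step's correction lies inside that range. The rule to carry over: electronic barrier less 4.8 kcal/mol gives the barrier in free energy, within 1.9 kcal/mol for at least four in five counted steps. Here: 93.7 kcal/mol less 4.8 kcal/mol leaves 88.9 kcal/mol, against 88.9 kcal/mol computed: 0.0 kcal/mol apart, inside the margin.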